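What can the drawing be trusted to tell? The step as drawn is `FC(F)(F)[C@@H:3]([C@H:4](F)[CH:9]=[CH2:1])[CH:6]=[CH2:7]>>FC(F)(F)/[CH:3]=[CH:6]/[CH2:7][CH2:1]/[CH:9]=[CH:4]/F`. C3 bears the trifluoromethyl group and the vinyl arm C6-C7. Its neighbour C4 bears a fluorine and the vinyl arm C9-C1. The single bond C4-C3 joins these two carbons, and each of the two groups stands directly on one end of it.

The step drawn here, read from left to right, is a Cope rearrangement.

Read from the two sides of the arrow, C1-C7 forms and C4-C3 breaks. C9-C4 and C3-C6 rise to a double bond, while C1-C9 and C6-C7 drop to a single bond. The six atoms C1, C9, C4, C3, C6 and C7 make up the ring in which bonds form and break, and at the saddle point they lie roughly as in the chair form of cyclohexane.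

The forecaster reasoned that the bonds would change in one concerted event through a single transition state. It reasoned that the fluorine on C4 and the trifluoromethyl group on C3 would pull density from C4-C3 and loosen that bond. The forecaster concluded that C4-C3 would change before C1-C7. It expected the step to run downhill because two terminal alkenes would become two internal ones. The forecaster thought that a weakened central bond and this driving force would put the transition state near the middle. The same weakened bond should leave the barrier somewhat below that of an unsubstituted diene of this type.

All of that still wants checking. What follows is electronic energy at B3LYP-D3(BJ)/def2-SVP in the gas phase, with each barrier counted from the minimum at the reactant end of the path, wherever nothing else is named. Bond orders are Wiberg bond orders in the IAO basis.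

How far apart do C1 and C7 stand near the start of the stretch, and what of C4-C3? 1% into the stretch of the path in which the bonds change, the electronic energy at B3LYP-D3(BJ)/def2-SVP in the gas phase stands at 10.9 kcal/mol above the minimum at the reactant end of the path; C1-C7 is 2.64 Å long (bond order 0.04), C4-C3 is 1.62 Å long (0.90).

Where on the path does the saddle point stand? 49% of the stretch of the path in which the bonds change lies before the transition state. The blind forecast that the transition state would be central holds: judged by how far the bond changes have come at the transition state, 48% on average (under 40% early, over 60% late), the transition state is central; the per cent of the stretch says where it lies on the way, which is another measure.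

How high is that saddle point? The calculation gives a 38.2 kcal/mol barrier above the minimum at the reactant end of the path, in electronic energy at ωB97M-V/def2-TZVP//B3LYP-D3(BJ)/def2-SVP in the gas phase. Next to it stands a 30.8 kcal/mol barrier above the minimum at the reactant end of the path, in electronic energy at B3LYP-D3(BJ)/def2-SVP in the gas phase. The blind forecast of 31.0 kcal/mol for the barrier in electronic energy above the minimum at the reactant end of the path at B3LYP-D3(BJ)/def2-SVP in the gas phase proved 0.2 kcal/mol too high, which counts as a hit.

Where does each bond reach the middle of its change? C1-C7 reaches half of its change at 53% of the stretch of the path in which the bonds change, and C4-C3 reaches half of its change at 46% of that stretch. On the sequence of the two bonds, the blind forecast that C4-C3 would change before C1-C7 along the path has the numbers leaning in its favour: they put C4-C3 ahead, though not by enough on every measure for a firm call.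

How many stages does the path run in? The forecast that the path would run in one stage holds: along the path the bonds change in one stage.

Near the close of the stretch, what has become of C1-C7 and C4-C3? 96% into the stretch of the path in which the bonds change, the electronic energy at B3LYP-D3(BJ)/def2-SVP in the gas phase stands at 9.9 kcal/mol above the minimum at the reactant end of the path; C1-C7 is 1.59 Å long (bond order 0.93), C4-C3 is 2.53 Å long (0.06). At 96% of that stretch the path is not yet at its end: the energy there lies 12.3 kcal/mol above the minimum at the product end of the path. The full step carries a reaction energy that comes to -2.4 kcal/mol between the minima at the two ends of the path, in electronic energy at B3LYP-D3(BJ)/def2-SVP in the gas phase.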